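I look at the drawing first: `CN(C)C(=O)[C:5]1=[C:4](C)[C:3](=[O:9])[C:10](=[O:6])[O:2]1>>CN(C)C(=O)[C:5]([C:4](C)=[C:3]=[O:9])=[O:2].[C-:10]#[O+:6]`. The reactant holds a five-membered ring. C10 sits between O2 and C3 and carries O6 as a carbonyl oxygen. C3 carries O9 in the same way and is bonded to C4. C4 bears the methyl group. C5 bears the dimethylamide group and closes the ring through O2.

The step drawn here, read from left to right, is a loss of carbon monoxide from a furan-2,3-dione to an alpha-oxoketene.

I commit to what the drawing demands. Two bonds break: O2-C10 and C10-C3. C10 leaves with O6 as carbon monoxide, and C10-O6 rises to a triple bond. O2-C5 rises to a double bond. C3-C4 rises to a double bond. C4-C5 drops to a single bond.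

How hard should that be? From the structures one would expect both bonds at C10 to be weak. The forecaster reasoned that two adjacent carbonyls in a small unsaturated ring would be a destabilizing arrangement. It thought that relief from that arrangement would pay for part of the bond breaking. The forecaster concluded that the barrier should stay short of very high.

Then the balance of the step. The forecaster reasoned that the step would lose two single bonds. It argued that the triple bond of carbon monoxide, a new carbonyl at C5 and a ketene pi bond would be gained. The forecaster judged that this exchange would nearly balance. It concluded that the loss should slightly outweigh the gain and leave the step close to thermoneutral and marginally uphill.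

Now I need an energy. Here the level is ωB97M-V/def2-TZVP//B3LYP-D3(BJ)/def2-SVP in the gas phase, energies are told in electronic energy and a barrier is measured from the reactant at its lowest located minimum, save where something else is named. The calculation finds a 29.4 kcal/mol barrier above the reactant at its lowest located minimum, in electronic energy at ωB97M-V/def2-TZVP//B3LYP-D3(BJ)/def2-SVP in the gas phase. Concerning the climb, the blind forecast of 32.0 kcal/mol for the barrier in electronic energy above the reactant at its lowest located minimum at ωB97M-V/def2-TZVP//B3LYP-D3(BJ)/def2-SVP in the gas phase proved 2.6 kcal/mol too high.

That is one number for one saddle point, and I go through the other kinds of energy in turn. I bring in the zero-point term. That leaves a 26.8 kcal/mol barrier above the reactant at its lowest located minimum, in electronic energy with zero-point energy at ωB97M-V/def2-TZVP//B3LYP-D3(BJ)/def2-SVP in the gas phase.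

The enthalpy of activation is the heat content of the saddle point minus that of the reactant, with the vibrational and thermal terms included. The next rung is a 27.4 kcal/mol barrier above the reactant at its lowest located minimum, in enthalpy at ωB97M-V/def2-TZVP//B3LYP-D3(BJ)/def2-SVP in the gas phase.

Now free energy. I write down a 26.0 kcal/mol barrier above the reactant at its lowest located minimum, in free energy (harmonic, 1 atm) at ωB97M-V/def2-TZVP//B3LYP-D3(BJ)/def2-SVP in the gas phase. Treating the low modes separately, I have a 26.1 kcal/mol barrier above the reactant at its lowest located minimum, in free energy (low modes after Grimme, 1 atm) at ωB97M-V/def2-TZVP//B3LYP-D3(BJ)/def2-SVP in the gas phase. Next I change the standard state. Here I note a 26.1 kcal/mol barrier above the reactant at its lowest located minimum, in free energy (low modes after Grimme, 1 M) at ωB97M-V/def2-TZVP//B3LYP-D3(BJ)/def2-SVP in the gas phase. The harmonic counterpart is a 26.0 kcal/mol barrier above the reactant at its lowest located minimum, in free energy (harmonic, 1 M) at ωB97M-V/def2-TZVP//B3LYP-D3(BJ)/def2-SVP in the gas phase.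

Where does the count start? The minimum at the reactant end of the path is a starting point of its own. From there I read a 29.4 kcal/mol barrier above the minimum at the reactant end of the path, in electronic energy at ωB97M-V/def2-TZVP//B3LYP-D3(BJ)/def2-SVP in the gas phase.

Now where the step leads. The path ends at a reaction energy that comes to 12.9 kcal/mol between the minima at the two ends of the path, in electronic energy at ωB97M-V/def2-TZVP//B3LYP-D3(BJ)/def2-SVP in the gas phase. I also note a reaction energy that comes to 19.5 kcal/mol between the minima at the two ends of the path, in electronic energy at B3LYP-D3(BJ)/def2-SVP in the gas phase. I then take a reaction energy that comes to 14.9 kcal/mol between the separate, relaxed molecules of the two sides, in electronic energy at ωB97M-V/def2-TZVP//B3LYP-D3(BJ)/def2-SVP in the gas phase. The blind forecast of 3.0 kcal/mol for the reaction energy in electronic energy between the separate, relaxed molecules of the two sides at ωB97M-V/def2-TZVP//B3LYP-D3(BJ)/def2-SVP in the gas phase proved 11.9 kcal/mol too low.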